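Which groups sit on the reacting atoms, and what joins those atoms? The drawing holds the answer: `O=[N+]([O-])c1cccc([C@@H:8]2[CH:9]=[C:2](C(F)(F)F)[O:7]2)c1>>O=[N+]([O-])c1cccc(/[CH:8]=[CH:9]/[C:2](C(F)(F)F)=[O:7])c1`.

As drawn, from left to right, this step is a four-electron ring opening of a 2H-oxete.

Which atoms make up the ring of the reactant? The four-membered ring consists of O7, C2, C9 and C8, with O7 as its one heteroatom and a double bond between C2 and C9.

What stands on each ring carbon? C2 bears a trifluoromethyl group. C9, its neighbour, bears one hydrogen and no other substituent. C8 bears one hydrogen and an aryl group, a phenyl ring with a nitro group meta to the point of attachment. C8 is also the stereocentre of the reactant.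

Which bonds change between these atoms? O7-C8 breaks, and this opens the ring. O7-C2 rises to a double bond. C2-C9 drops to a single bond. C9-C8 rises to a double bond.

What does the product look like as drawn? It is an open-chain ketone. C2 is the carbonyl carbon, with O7 as its oxygen, and it is flanked by the trifluoromethyl group and C9. C8 still carries the nitro-substituted aryl group, and it is now an alkene carbon with no stereocentre there. Across the alkene, the aryl group and C2 stand trans.

The geometries are those optimised in the gas phase, and a solvent model enters by single-point energies on them; as its zero a barrier has the reactant at its lowest located minimum; one level serves throughout, B3LYP-D3(BJ)/def2-SVP, and the energies are electronic. For this step the calculation gives a barrier of 17.2 kcal/mol in the gas phase and of 16.0 kcal/mol in a conductor-like polarizable continuum model of toluene: a change of -1.2 kcal/mol. Taking the 318 counted steps of the class together, the median of the shifts is -0.9 kcal/mol, and -1.3 kcal/mol to -0.4 kcal/mol is the span of eight in ten; this step is one of the counted; it lies within that span. Should a further step of the class come up, the class's rule gives that step's barrier in the conductor-like model of toluene as the one in the gas phase less 0.9 kcal/mol; the margin on that is 0.5 kcal/mol, the farthest that the span runs from its median; the margin is on the shift alone, not on how true the continuum model is; with 0.5 kcal/mol of margin on 0.9 kcal/mol, eight cases of ten share the sign of the shift, while its size runs from -1.3 kcal/mol to -0.4 kcal/mol. Taking this step as the case, 17.2 kcal/mol less 0.9 kcal/mol is 16.3 kcal/mol; in the conductor-like model of toluene the calculation finds 16.0 kcal/mol; the gap, 0.3 kcal/mol, lies inside the margin; with nothing taken off the gap would be 1.2 kcal/mol.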